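`O=[N+]([O-])[C:9]1=[C:10](C(F)(F)F)[C@@H:1]2[CH:7]=[CH:2][C@@:4]1(Cl)[CH2:11][CH2:5]2`

Take nothing on trust, and begin with what stays the same. In both reactions the bicyclic skeleton carries a nitro group on C9 and a trifluoromethyl group on C10, and the same two bonds must break: C4-C11 and C1-C5. The bridge made of C5 and C11 leaves as ethene, and the six-membered ring that remains becomes a benzene ring. The chloro reaction as drawn is `O=[N+]([O-])[C:9]1=[C:10](C(F)(F)F)[C@@H:1]2[CH:7]=[CH:2][C@@:4]1(Cl)[CH2:11][CH2:5]2>>O=[N+]([O-])[c:9]1[c:4](Cl)[cH:2][cH:7][cH:1][c:10]1C(F)(F)F.[CH2:5]=[CH2:11]`. The methyl reactant, with the same labels, is `C[C@:4]12[CH:2]=[CH:7][C@H:1]([CH2:5][CH2:11]1)[C:10](C(F)(F)F)=[C:9]2[N+](=O)[O-]`.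

What differs is one group: C4 bears chlorine in one member and a methyl group in the other. C4 loses a bond in this step, which places the group directly on a reacting atom. C1, at the end of the other breaking bond, carries a hydrogen in both.

What has to be known? Does this swap touch the barrier at all? Does the bond at the changed atom stand anywhere different at the transition state? Does the step end at the same energy?

Energies need a stated footing, and here it is: what follows is electronic energy at ωB97M-V/def2-TZVP on geometries from B3LYP-D3(BJ)/def2-SVP in the gas phase, with each barrier counted from the reactant at its lowest located minimum, wherever nothing else is named. The methyl member has a barrier of 35.8 kcal/mol in electronic energy above the reactant at its lowest located minimum at ωB97M-V/def2-TZVP//B3LYP-D3(BJ)/def2-SVP in the gas phase for the methyl member. The chloro member has a barrier of 36.8 kcal/mol in electronic energy above the reactant at its lowest located minimum at ωB97M-V/def2-TZVP//B3LYP-D3(BJ)/def2-SVP in the gas phase for the chloro member. Set side by side, the barrier in electronic energy above the reactant at its lowest located minimum at ωB97M-V/def2-TZVP//B3LYP-D3(BJ)/def2-SVP in the gas phase of the chloro member lies 1.1 kcal/mol above that of the methyl member.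

A barrier alone does not describe the transition state, and any talk of bonds needs its measure: by bond order is meant the Wiberg bond order in the IAO basis, at B3LYP-D3(BJ)/def2-SVP. The place to start is the changed atom, with C4-C11 held against C1-C5 in each member. In the calculation, at the transition state of the chloro member, C4-C11 and C1-C5 are about equally far along. Turning to the methyl partner, at the transition state of the methyl member, C4-C11 and C1-C5 are about equally far along.

Where does each saddle point stand on its path? The transition state is central in both members. And how do the shares of change compare, bond by bond? The two members are about the same in the mean share of their change in bond order that the two breaking bonds have made, the share of its change in bond order that C4-C11 has made, the share of its change in bond order that C1-C5 has made and the synchronicity, all at the transition state.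

Where does each step end, once the ethene has separated? In the calculation, the reaction energy in electronic energy between the separate, relaxed molecules of the two sides at ωB97M-V/def2-TZVP//B3LYP-D3(BJ)/def2-SVP in the gas phase for the methyl member, 4.6 kcal/mol, is lower than that for the chloro member, 6.6 kcal/mol.

One further question remains: how do the two barriers stand with the method that produced the geometries? The barrier in electronic energy above the reactant at its lowest located minimum at B3LYP-D3(BJ)/def2-SVP in the gas phase for the methyl member, 28.6 kcal/mol, and that for the chloro member, 29.4 kcal/mol, are about the same.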